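`CC(C)/[CH:7]=[S+:3]/[O-:4].c1csc([CH:9]=[CH2:1])c1>>CC(C)[C@H:7]1[S:3][O:4][CH2:1][C@@H:9]1c1cccs1`

`CC(C)/[CH:7]=[S+:3]/[O-:4].CN(C)C(=O)[CH:9]=[CH2:1]>>CC(C)[C@@H:7]1[S:3][O:4][CH2:1][C@H:9]1C(=O)N(C)C`

Each of the two reactions drawn here, read from left to right, is a 1,3-dipolar cycloaddition of a sulfine (a thiocarbonyl oxide) to an alkene.

Same in both reactions: the sulfine, with an isopropyl group on C7, a double bond from C7 to S3, and O4 on S3. S3 carries the formal positive charge and O4 the formal negative one. Also common to both is the alkene unit, with C9 double-bonded to the terminal carbon C1.

Two bonds form in each reaction: C7-C9 and O4-C1. C7-S3 drops to a single bond, and so does C9-C1. Nothing breaks outright as drawn. S3 and O4 stay joined, so C7, S3, O4, C1 and C9 close into a ring of five atoms.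

The one change sits directly on a reacting atom: C9, which gains the bond to C7, carries the group that differs. In the 2-thienyl member that group is a thiophene ring, attached through the ring carbon next to sulfur. In the dimethylcarbamoyl member it is an amide group, attached through its carbonyl carbon, with two methyl groups on the nitrogen.

Each product is that saturated ring, with a neutral S3 between C7 and O4 and a methylene C1 between O4 and C9. The isopropyl group and the varied group stand on the neighbouring ring carbons C7 and C9.

Gaps of 1.0 kcal/mol or less are left uncalled; every barrier below is an electronic energy in the gas phase; the geometries come from B3LYP-D3(BJ)/def2-SVP for both levels; for either member a barrier is the height above the separated molecules. The members are compared by their exo transition states, and the endo ones are left out.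

At M06-2X/def2-TZVP the calculation gives 20.2 kcal/mol for the 2-thienyl member and 17.5 kcal/mol for the dimethylcarbamoyl member, a gap of 2.7 kcal/mol with the dimethylcarbamoyl member as the lower.

The 2-thienyl member comes to a barrier of 20.2 kcal/mol at ωB97M-V/def2-TZVP, the dimethylcarbamoyl member to one of 17.8 kcal/mol: the two lie 2.4 kcal/mol apart, and the dimethylcarbamoyl member has the lower barrier.

Between M06-2X/def2-TZVP and ωB97M-V/def2-TZVP the two barriers move by 0.0 kcal/mol (the 2-thienyl member) and +0.3 kcal/mol (the dimethylcarbamoyl member): the gap (the dimethylcarbamoyl member's barrier less the 2-thienyl member's) goes from -2.7 kcal/mol to -2.4 kcal/mol and so moves by 0.3 kcal/mol.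

With 480 pairs of 376 reactions of this class counted, the median size of a barrier's move is 0.3 kcal/mol, that of a gap's move 0.2 kcal/mol; 0.4 kcal/mol or less is the move of eight gaps in ten; the order that is called at M06-2X/def2-TZVP, in 336 pairs, stands at ωB97M-V/def2-TZVP in 319, is turned round in none and is too close to call in 17; this pair is one of those counted.

If a further pair of this class is in question, the gap at M06-2X/def2-TZVP stands for the gap at ωB97M-V/def2-TZVP, give or take 0.4 kcal/mol in eight cases of ten; against a gap's 0.2 kcal/mol, a barrier's own median move is 0.3 kcal/mol: more, but not twice as much; the 0.4 kcal/mol comes from the spread of the gaps' moves and says nothing of the error of either level.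

This pair's own move of the gap, 0.3 kcal/mol, lies within the 0.4 kcal/mol that covers eight cases of ten; the dimethylcarbamoyl member has the lower barrier at M06-2X/def2-TZVP and at ωB97M-V/def2-TZVP alike: the order holds.

How often such an estimate holds was counted on some computed cases of the class; for further cases it may hold less often.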